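Student: When I quote a barrier for this addition of dihydrogen, how much does the number depend on the level I name with it?

Tutor: Start with the bonds. In `C/[N:5]=[NH+:9]/[CH2-:4].[H][H]>>C[NH:5][NH:9][CH3:4]` two bonds form, C4-Ha and N5-Hb, and one breaks, Hb-Ha. The partners are `[CH2-:4]/[NH+:9]=[N:5]/C` and `[H][H]`. As drawn, C4 carries the negative formal charge, N9 the positive one, and N5 is the other end of the three-atom chain C4, N9, N5. The hydrogen molecule hands one atom to each end of that chain: Ha goes to the carbon, Hb to the nitrogen that bears the methyl group. The product `C[NH:5][NH:9][CH3:4]` has no formal charges, and the double bond N9-N5 drops to a single bond. At the saddle point the reacting atoms C4, N9, N5, Hb and Ha form a ring of five atoms.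

The saddle point and the minima on both sides were optimised at B3LYP-D3(BJ)/def2-SVP in the gas phase. Every other level is a single point on those geometries. A word on conventions before any energy: barriers are counted from the separated molecules; unless something else is named they are given in electronic energy, in the gas phase, at B3LYP-D3(BJ)/def2-SVP.

Now the open questions. What does the dispersion term do to this barrier? Which way does the barrier move when we go on to each of the two triple-zeta levels, and by how much?

Take the dispersion term as the opening item: at B3LYP-D3(BJ)/def2-SVP, in electronic energy, the D3(BJ) dispersion term lowers the barrier, counted from the separated molecules, by 2.7 kcal/mol.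

Next comes the change to another level, with geometries kept: going from B3LYP-D3(BJ)/def2-SVP to M06-2X/def2-TZVP//B3LYP-D3(BJ)/def2-SVP, in electronic energy in the gas phase, raises the barrier, counted from the separated molecules, by 4.6 kcal/mol.

For the remaining level, going from B3LYP-D3(BJ)/def2-SVP to ωB97M-V/def2-TZVP//B3LYP-D3(BJ)/def2-SVP, in electronic energy in the gas phase, raises the barrier, counted from the separated molecules, by 2.3 kcal/mol.

With the shifts told, here are the heights themselves, so that you can see what you quote under each name: with the saddle point and the minima on both sides kept as optimised at B3LYP-D3(BJ)/def2-SVP, the barrier in electronic energy above the separated molecules in the gas phase comes to 14.3 kcal/mol at B3LYP-D3(BJ)/def2-SVP, 17.0 kcal/mol at B3LYP/def2-SVP, 18.9 kcal/mol at M06-2X/def2-TZVP and 16.7 kcal/mol at ωB97M-V/def2-TZVP.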